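`[O:4]=[C:2]([NH:5][c:7]1[cH:1]c2c(ncnc2cc1N1CCN(CC1)C)Nc1cc(ccc1)Br)[CH:3]=C`

Start with the rings: a quinazoline core, whose pyrimidine half carries a bromophenyl ring through a bridging amine nitrogen, and whose benzene half carries a methylpiperazine ring through one of that ring's nitrogens. Beside the piperazine on the benzene half, C7 holds the amide nitrogen N5, which also carries H5 and is bonded to the carbonyl carbon C2; C2 bears O4 and a vinyl group through C3.

`[O:4]=[C:2]([NH:5][c:7]1[cH:1]c2c(ncnc2cc1N1CCN(CC1)C)Nc1cc(ccc1)Br)[CH:3]=C`

You asked how this molecule moves and what the move costs. The moving part is C2-N5. No bond forms or breaks: this is a rotation around the carbon-nitrogen bond of an N-aryl amide. In the form it leaves C7 stands on the side of O4, and in the form it reaches H5 does. A neural network potential named OrbMol v2 gave both energies and geometries.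

The forecaster reasoned that C2-N5 was an amide link with partial double-bond character, so the barrier mainly reflected the N5 lone pair turning away from the carbonyl. The aryl ring on N5 was seen competing for that lone pair, and the vinyl group on C2 was thought to make the carbonyl a poorer acceptor, which together placed the climb below that of a simple secondary amide. Working the other way, the forecaster pictured H5 pointing at the neighbouring piperazine nitrogen and O4 resting near C1 and its hydrogen, contacts that held amide and ring together at the start and were lost on turning. At the transition state the forecaster allowed only mild crowding from the piperazine, as the ring could turn away, and pictured N5 pyramidalising with its lone pair shifting partly toward the aryl ring. C2-N5 was judged to lose most of its double-bond character there and to stretch accordingly.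

Now the calculation. The zero is the starting minimum, in gas-phase electronic energy. It finds a climb of 15.9 kcal/mol to the saddle point. One starting conformer underlies the barrier. The forecast of 16.5 kcal/mol for the barrier was 0.6 kcal/mol too high. The end lies at 0.9 kcal/mol against the start, which counts as level.

Now the shape along the path. C2-N5 goes from 1.37 Å through 1.45 Å at the saddle to 1.37 Å. The guess for the axis at the saddle point, 1.44 Å, turned out 0.01 Å too short. At the saddle point the torsion angle O4-C2-N5-H5 comes to 68°; it is about 180° in the form it leaves and about -10° in the form it reaches. At the transition state the torsion O4-C2-N5-C7 comes to -60°; it is about 0° in the form it leaves and about 180° in the form it reaches. At the transition state both groups on N5 lean toward O4, one on each face of the carbonyl plane. The total of the bond angles around N5 moves from 360° through about 335° at the transition state to 359°. C2-O4 goes from 1.22 Å in the form it leaves to 1.20 Å at the saddle and to 1.22 Å in the form it reaches. C2-C3 is 1.49 Å in the form it leaves, 1.48 Å at the saddle point and 1.49 Å in the form it reaches. The potential approximates ωB97M-V in def2-TZVPD. The group joined through N5-C7 turns as well, and the twist about N5-C7 (zero when flat) moves from about 25° through about 60° in the transition structure to about 65°. Only one of the two ways over the top was followed.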